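Let us look at what the forecaster had in hand, and what was withheld. It had the two drawn structures, the list of bonds that change, and the name of the method; it had no number from any calculation. You are in the same position for the next few minutes, so read the structures with me.

The reactant is `CN1[C:6](=[O:2])C[CH:7](C)[CH:1]1[OH:4]`, a five-membered ring holding nitrogen. C6 carries the doubly bonded O2. C1 carries the hydroxyl group made of O4 and H4, and it is bonded to the ring nitrogen and to C7. C7 bears a methyl group. The product is `CN([C:6]1([OH:2])C[CH:7]1C)[CH:1]=[O:4]`. What has changed between the two drawings? C1-C7 breaks and C7-C6 forms, so a three-membered carbon ring stands where the five-membered ring was. O4-H4 breaks and O2-H4 forms, so the hydroxyl group now sits on C6. C6-O2 drops to a single bond, and C1-O4 rises to a double bond, which leaves a formyl group on nitrogen. The reacting atoms C1, C7, C6, O2, H4 and O4 make up a ring of six at the saddle point.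

Now the forecast. The forecaster reasoned that a small ring is built in the product while one amide unit is merely exchanged for another. It therefore expected the product to lie above the reactant, and it expected a late transition state that looks like the product. The forecaster thought that the nitrogen lone pair could support C1 as C7 departs, and that the methyl group on C7 would help somewhat. Even so, it expected a costly step, because a carbon would have to bridge two carbons while a hydrogen is handed over in an awkward arrangement. For the geometry, the forecaster pictured C1-C7 as largely broken and expected O2-H4 to be mostly formed.

What does the saddle point look like? The calculation gives 2.07 Å for C7-C6 and 1.12 Å for O2-H4 and 2.24 Å for C1-C7 and 1.40 Å for O4-H4 at the transition state. A word on terms for what comes next: by bond order is meant the Wiberg bond order in the IAO basis, by charge the IAO charge, at B3LYP-D3(BJ)/def2-SVP on the data set's geometries. How far has each bond come? On the two carbon-carbon bonds: C1-C7 has made 59% of its change in bond order at the transition state, and C7-C6 has made 30% of its change in bond order. On the hydrogen: O4-H4 has made 67% of its change in bond order, and O2-H4 has made 66% of its change in bond order. Over the whole set, the four forming and breaking bonds have made 55% of their change in bond order on average.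

How high is it? One convention before the energies: energies are given in electronic energy at B3LYP-D3/TZVP in the gas phase, unless something else is named, and a barrier is counted from the reactant as the data set optimised it on its own. The energies are the RGD1 data set's own, at B3LYP-D3/TZVP; the set assigned the saddle point to this reaction with a trained classifier and reports no path followed from it at a DFT level; bond orders and charges are ours, at B3LYP-D3(BJ)/def2-SVP on the data set's geometries. For the forward step the calculation gives a barrier in electronic energy at B3LYP-D3/TZVP in the gas phase (above the reactant as the data set optimised it on its own) that comes to 90.7 kcal/mol. Between the two sides it gives a reaction energy of 30.4 kcal/mol in electronic energy at B3LYP-D3/TZVP in the gas phase (between the molecules of the two sides, each as the data set optimised it on its own). For the way back it gives a reverse barrier in electronic energy at B3LYP-D3/TZVP in the gas phase (above the product as the data set optimised it on its own) that comes to 60.2 kcal/mol.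

Now the verdicts, item by item. On the height: the blind forecast of 58.0 kcal/mol for the barrier in electronic energy at B3LYP-D3/TZVP in the gas phase (above the reactant as the data set optimised it on its own) lies 32.7 kcal/mol under the calculated value. On the look of the saddle point: the blind forecast that the transition state would be late does not hold: the saddle point is central. On the breaking carbon-carbon bond: the blind forecast of 2.20 Å for C1-C7 at the transition state is 0.04 Å shorter than the calculated value and counts as a hit. On the new bond to hydrogen: the forecast of 1.12 Å for O2-H4 is exactly the calculated value and counts as a hit.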